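`[CH:5]#[N+:7][O-:6].CC(=O)OC[CH:4]=[C:8](C)C`

Two bonds have to be made: C5-C4 forms and O6-C8 forms. None is marked as breaking. The partners are `[CH:5]#[N+:7][O-:6]` and `CC(=O)OC[CH:4]=[C:8](C)C`, and the ring compound that results is `CC(=O)OC[C@@H:4]1[CH:5]=[N:7][O:6][C:8]1(C)C`. As drawn, C5-N7 drops to a double bond and C4-C8 drops to a single bond. At the transition state the reacting atoms form a ring of five atoms: C4, C5, N7, O6 and C8.

How high is the saddle point, and what is meant by its height? A convention is needed before any energy is quoted: barriers are counted from the separated molecules; unless something else is named they are given in electronic energy, in the gas phase, at ωB97M-V/def2-TZVP//B3LYP-D3(BJ)/def2-SVP.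

What does the bare electronic energy say? For this saddle point the calculation finds a barrier of 14.8 kcal/mol in electronic energy above the separated molecules at ωB97M-V/def2-TZVP//B3LYP-D3(BJ)/def2-SVP in the gas phase.

What does the zero-point energy do to it? The vibrational analysis has the answer: going from electronic energy to electronic energy with zero-point energy at B3LYP-D3(BJ)/def2-SVP in the gas phase raises the barrier, counted from the separated molecules, by 1.1 kcal/mol. The barrier of this kind is a barrier of 15.8 kcal/mol in electronic energy with zero-point energy above the separated molecules at ωB97M-V/def2-TZVP//B3LYP-D3(BJ)/def2-SVP in the gas phase.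

Which way does the thermal correction to enthalpy go? Here going from electronic energy to enthalpy at B3LYP-D3(BJ)/def2-SVP in the gas phase moves the barrier, counted from the separated molecules, by 0.1 kcal/mol, which counts as about the same. The computed value is a barrier of 14.9 kcal/mol in enthalpy above the separated molecules at ωB97M-V/def2-TZVP//B3LYP-D3(BJ)/def2-SVP in the gas phase.

What happens on the way to the free energy? With all modes treated as harmonic, going from electronic energy to free energy (harmonic, 1 atm) at B3LYP-D3(BJ)/def2-SVP in the gas phase raises the barrier, counted from the separated molecules, by 12.4 kcal/mol. The cycloaddition then shows a barrier of 27.1 kcal/mol in free energy (harmonic, 1 atm) above the separated molecules at ωB97M-V/def2-TZVP//B3LYP-D3(BJ)/def2-SVP in the gas phase.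

Does the standard state matter? For a dissolved species the standard state of a free energy is a fixed reference concentration of one mole per litre, in place of the reference pressure used for a gas. With this reference, going from electronic energy to free energy (harmonic, 1 M) at B3LYP-D3(BJ)/def2-SVP in the gas phase raises the barrier, counted from the separated molecules, by 10.5 kcal/mol. That leaves a barrier of 25.3 kcal/mol in free energy (harmonic, 1 M) above the separated molecules at ωB97M-V/def2-TZVP//B3LYP-D3(BJ)/def2-SVP in the gas phase.

How are the low modes treated, and what does that choice do? With the other treatment of them, going from electronic energy to free energy (low modes after Grimme, 1 atm) at B3LYP-D3(BJ)/def2-SVP in the gas phase raises the barrier, counted from the separated molecules, by 12.6 kcal/mol. At the concentration reference the same treatment yields a barrier of 25.4 kcal/mol in free energy (low modes after Grimme, 1 M) above the separated molecules at ωB97M-V/def2-TZVP//B3LYP-D3(BJ)/def2-SVP in the gas phase. At the pressure reference the saddle point has a barrier of 27.3 kcal/mol in free energy (low modes after Grimme, 1 atm) above the separated molecules at ωB97M-V/def2-TZVP//B3LYP-D3(BJ)/def2-SVP in the gas phase.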